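`C[N:1]=[N+:9]=[N-:2].CC(C)O[CH:4]=[C:8](C)C>>CC(C)O[C@@H:4]1[N:2]=[N:9][N:1](C)[C:8]1(C)C`

`C[N:1]=[N+:9]=[N-:2].C[C:8](C)=[CH:4]C1CCC1>>C[N:1]1[N:9]=[N:2][C@H:4](C2CCC2)[C:8]1(C)C`

The two reactions shown share their class: either one, taken from left to right as drawn, is a 1,3-dipolar cycloaddition of an azide to an alkene.

Both reactions start from the same azide, methyl azide, a chain of the three nitrogen atoms N1, N9 and N2 with the methyl group on N1, and in both the alkene partner has its double bond between C8, which carries two methyl groups, and C4, which carries one hydrogen. The left-hand side of the isopropoxy member and that of the cyclobutyl member each hold two molecules; the right-hand side of each holds one, with a five-membered ring of N1, N9, N2, C4 and C8. The right-hand side has two bonds that the left-hand side lacks: N1-C8 forms and N2-C4 forms. C8-C4 drops to a single bond, and N1-N9 drops to a single bond; the formal charges on N9 and N2 are gone. The one group that is changed is the substituent on C4. In the isopropoxy member it is an isopropoxy group, bound to C4 through its oxygen atom; in the cyclobutyl member it is a cyclobutyl group, a four-membered carbon ring bound to C4 through one of its ring carbons. On both sides of each reaction this group stands directly on C4, an atom whose bonds change.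

For both members the reaction energy is taken between the separate, relaxed molecules of the two sides, right-hand side less left-hand side; reactants and products keep the structures optimised at B3LYP-D3(BJ)/def2-SVP, at whichever level their energy is computed; neither the kind of energy nor the medium changes: each number is an electronic reaction energy in the gas phase; reaction energies are ranked with their signs, the more negative being the lower, and not ranked at 1.0 kcal/mol or less apart.

The isopropoxy member has a reaction energy of -28.4 kcal/mol at B3LYP-D3(BJ)/def2-SVP, the cyclobutyl member one of -29.7 kcal/mol; the cyclobutyl member's reaction energy is the lower of the two, by 1.3 kcal/mol.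

The reaction energies at ωB97M-V/def2-TZVP are -32.2 kcal/mol (the isopropoxy member) and -33.5 kcal/mol (the cyclobutyl member), so that the cyclobutyl member lies 1.3 kcal/mol lower.

Run the cyclobutyl member's reaction forwards and the isopropoxy member's backwards, on paper: the energy of that exchange is the cyclobutyl member's reaction energy less the isopropoxy member's.

As the level changes, the isopropoxy member's reaction energy shifts by -3.8 kcal/mol, the cyclobutyl member's by -3.8 kcal/mol; the difference is -1.3 kcal/mol both times: unchanged to the tenth.

For 837 counted pairs from 758 reactions of the class, a reaction energy shifts by 2.8 kcal/mol in the median, a difference by 0.4 kcal/mol (sizes only); eight in ten differences change by 1.0 kcal/mol at most; of 574 pairs with a lower member at B3LYP-D3(BJ)/def2-SVP, that member is still the lower at ωB97M-V/def2-TZVP in 482, the other one in 3, and the call is too close in 89; this pair is one of the pairs counted for the class.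

If a pair is a new one of this class, estimate the difference at ωB97M-V/def2-TZVP by the one at B3LYP-D3(BJ)/def2-SVP; eight times out of ten the two lie within 1.0 kcal/mol; of the 574 ranked pairs the ranking survives in 482; a difference changes by 0.4 kcal/mol in the median, a reaction energy on its own shifts by 2.8 kcal/mol: at least twice as much; the 1.0 kcal/mol reflects how the differences scatter, not how accurate either level is.

The rule holds exactly here: the difference is the same to the tenth at both settings; the cyclobutyl member stays the lower member, at B3LYP-D3(BJ)/def2-SVP and at ωB97M-V/def2-TZVP.

How often such an estimate holds was counted on some computed cases of the class; for further cases it may hold less often.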